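The question: how does the step `C/[CH:1]=[S+:2]/[O-:9].O=C(C1CC1)[CH:8]=[CH2:4]>>C[C@@H:1]1[S:2][O:9][CH2:4][C@@H:8]1C(=O)C1CC1` run, that is, how high is its barrier, how long are the two forming bonds at the transition state, and where on the path does that transition state stand?

The forecaster thought of the sulfine as a bent dipole of C1, S2 and O9 with its negative charge on O9. It reasoned that O9 would be the nucleophilic end of that dipole. The forecaster judged C4 to be the electrophilic end of the conjugated system in the other molecule. It reasoned that both new bonds should close at once and should be unequally developed at the saddle point. The O9-C4 contact was thought to be the stronger one, which should give the shorter bond. The forecaster expected C1-C8 to stay the longer bond since it judged the carbon beside the carbonyl to be less electrophilic than C4. It thought the methyl group on C1 would add resistance to that bond. The forecaster judged the dipole reactive and the other molecule activated. It inferred a figure for the barrier above the complex of the two molecules from those two points. It reasoned that O9-C4 would already be developing while C1-C8 would only be starting. The forecaster pictured a ring that would not yet have its puckered product shape. It concluded that the transition state should be central.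

The drawn structures come next. The step drawn here, read from left to right, is a 1,3-dipolar cycloaddition of a sulfine (a thiocarbonyl oxide) to an alkene. Partner A is `C/[CH:1]=[S+:2]/[O-:9]`, which bears C1, S2 and O9, and partner B is `[CH2:4]=[CH:8]C(=O)C1CC1`, which bears C4 and C8. In the drawing C1 carries the methyl group, C8 carries the cyclopropyl ketone and C4 is the methylene end. The bonds that form are C1-C8 and O9-C4, and they close a five-membered ring of C1, S2, O9, C4 and C8. C1-S2 drops to a single bond, and C8-C4 drops to a single bond. The calculated path runs through an endo transition state, whose reacting atoms form a ring of five atoms and in which the ketone's carbonyl group lies s-trans to the reacting C8-C4 double bond.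

The carbon-carbon contact is the place to begin. The optimised structure has C1-C8 at 2.36 Å at the transition state. The forecast of 2.40 Å for C1-C8 came out 0.04 Å too long, which counts as a hit. For the carbon-oxygen contact the geometry shows O9-C4 at 1.95 Å. The forecast of 2.02 Å for O9-C4 came out 0.07 Å too long, which counts as a hit. The finished ring has C1-C8 at 1.56 Å at the product end of the path and O9-C4 at 1.43 Å.

How far have these bonds come at the saddle point? The charges are IAO charges and the bond orders are of Wiberg's kind, in the IAO basis, at B3LYP-D3(BJ)/def2-SVP. The two forming bonds show a bond order of 0.31 for C1-C8 at the transition state and a bond order of 0.45 for O9-C4. Alongside them stand a bond order of 1.35 for C1-S2, a bond order of 1.42 for C8-C4 and a bond order of 1.09 for S2-O9. C1-C8 stands at 31% of its change in bond order, and O9-C4 stands at 45% of its change in bond order. On average the two forming bonds stand at 38% of their change in bond order. The blind forecast that the transition state would be central does not hold: the transition state is early. The path has a single stage.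

Energies come last. Barriers are counted from the complex of the two partners; unless something else is named they are given in electronic energy, in the gas phase, at ωB97M-V/def2-TZVP//B3LYP-D3(BJ)/def2-SVP. For the step as a whole the calculation has a reaction energy of -26.5 kcal/mol in electronic energy between the minima at the two ends of the path at ωB97M-V/def2-TZVP//B3LYP-D3(BJ)/def2-SVP in the gas phase. The cost of reaching the saddle point divides between the two molecules and their contact. The electronic distortion energy of partner A at B3LYP-D3(BJ)/def2-SVP in the gas phase, 13.1 kcal/mol, is larger than that of partner B, 8.5 kcal/mol. The 13.1 kcal/mol of electronic energy to distort partner A, the 8.5 kcal/mol of electronic energy to distort partner B and the electronic interaction energy of -18.6 kcal/mol between them add up to the barrier of 3.0 kcal/mol in electronic energy above the separated molecules at B3LYP-D3(BJ)/def2-SVP in the gas phase. The answer to the opening question on height is a barrier in electronic energy above the complex of the two partners at ωB97M-V/def2-TZVP//B3LYP-D3(BJ)/def2-SVP in the gas phase that comes to 21.1 kcal/mol. The blind forecast of 15.0 kcal/mol for the barrier in electronic energy above the complex of the two partners at ωB97M-V/def2-TZVP//B3LYP-D3(BJ)/def2-SVP in the gas phase came out 6.1 kcal/mol too low.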